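`O=[C:1]1[CH2:5]/[C:6](=C\Cc2ccccc2)[O:2]1>>O=[C:1]=[O:2].C(Cc1ccccc1)=[C:6]=[CH2:5]`

`O=[C:1]1[CH2:5]/[C:6](=C\OC(F)(F)F)[O:2]1>>O=[C:1]=[O:2].FC(F)(F)OC=[C:6]=[CH2:5]`

Read from left to right, both reactions drawn here are of one class: each is a loss of carbon dioxide from a 4-alkylidene beta-lactone to an allene.

One group separates these two structures: the benzyl member carries a benzyl group where the trifluoromethoxy member carries a trifluoromethoxy group. Everything else on the drawing is the same. Each starting molecule is a beta-lactone, a ring of four atoms with a carbon-carbon double bond pointing out of it. Going round the ring, C1 is the carbonyl carbon, bonded to the ring oxygen O2 and to the methylene carbon C5. C5 is bonded to C6, and C6 closes the ring back to O2. The double bond out of the ring runs from C6 to an unlabelled carbon with one hydrogen on it, and the changed group stands on that carbon. This places the group next to C6, a reacting atom, and on an atom that keeps all its bonds. In both members, two bonds break, C1-C5 and O2-C6, and no new bond forms between separate atoms. C5-C6 rises to a double bond, and so does C1-O2. C1 and O2 come away with the carbonyl oxygen as carbon dioxide. The remaining three carbons make the allene, with C6 in the centre, C5 as the methylene end, and the benzyl or trifluoromethoxy group on the other end.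

The zero of both barriers is the reactant at its lowest located minimum; two barriers that lie 1.0 kcal/mol or less apart count as too close to call; the numbers compared are barriers at B3LYP-D3(BJ)/def2-SVP in the gas phase; each structure is optimised at B3LYP-D3(BJ)/def2-SVP, and the harmonic frequencies are computed on it at the same level; the free energies are for 298.15 K, each molecule taken as an ideal gas at 1 atm.

In electronic energy one finds a barrier of 47.5 kcal/mol for the benzyl member and of 52.3 kcal/mol for the trifluoromethoxy member: the benzyl member has the lower barrier, by 4.8 kcal/mol.

In free energy, the benzyl member has a barrier of 43.4 kcal/mol and the trifluoromethoxy member one of 48.8 kcal/mol: the two lie 5.4 kcal/mol apart, and the benzyl member has the lower barrier.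

With the change of the kind of energy the benzyl member's barrier moves by -4.1 kcal/mol and the trifluoromethoxy member's by -3.5 kcal/mol: the gap (the trifluoromethoxy member's barrier less the benzyl member's) goes from +4.8 kcal/mol to +5.4 kcal/mol and so moves by 0.6 kcal/mol.

Taking the counted pairs of the class together, 59 pairs of 50 reactions, barriers move by 4.0 kcal/mol in the median, gaps by 0.6 kcal/mol, each taken without its sign; in eight of ten pairs the gap moves by 0.8 kcal/mol at most; counted over the 42 pairs whose gap is called in electronic energy: the same order in free energy in 38, the other order in none, too close to call in 4; the count takes in this pair too.

If a further pair of this class is in question, the gap in electronic energy stands for the gap in free energy, give or take 0.8 kcal/mol in eight cases of ten; a barrier by itself moves by 4.0 kcal/mol in the median, at least twice as far as a gap (0.6 kcal/mol); the 0.8 kcal/mol comes from the spread of the gaps' moves and says nothing of the error of the harmonic treatment.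

The gap of this pair moves by 0.6 kcal/mol, which lies within the 0.8 kcal/mol that covers eight cases of ten; the pair's order holds: the benzyl member has the lower barrier in electronic energy and in free energy.

How often such an estimate holds was counted on some computed cases of the class; for further cases it may hold less often.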